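A: Here is the step: `[Rh+2:5]<-1<-2<-3<-4(<-[n:6]5c(c(CC)c([nH:3]c5-c5[cH:7]c(ccc5[O:4]CCC)NC(=O)CC)=O)CC)(<-[cH]5[cH]1[cH]4[cH]3[cH-]25)[O:8]C(=[O:1])C(C)(C)C>>[Rh+2:5]<-1<-2<-3<-4<-5(<-[cH]6[cH]1[cH]2[cH-]4[cH]36)(<-[O:8]=C(C(C)(C)C)[OH:1])[c:7]1c(ccc([O:4]CCC)c1-c1[n:6]5c(c(c(=O)[nH:3]1)CC)CC)NC(CC)=O`. By the drawing, Rh5-C7 and H7-O1 form, and C7-H7 breaks.

B: The step is a carbon-hydrogen cleavage at rhodium in which a bound carboxylate takes the hydrogen. What sits on the metal, and where is the carbon that gets attacked?

A: At the start Rh5 carries cyclopentadienyl and pivalate. N6 also lends electrons to Rh5. It belongs to a six-membered ring that carries two ethyl groups and a carbonyl. A benzene ring hangs on the ring carbon next to N6, and C7 is a member of that benzene ring. C7 stands between the carbon joining the two rings and the carbon with the amide nitrogen.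

B: Then the new bond to C7 completes a five-membered ring of Rh5, N6 and C7 with two carbons between them. What about the pivalate?

A: O8 is bonded to Rh5, and O1 on the same carbon is the atom that receives H7. At the finish, O1 carries the former H7 and the acid stays on Rh5 through O8.

B: Where do the geometries come from?

A: OrbMol v2 (a neural network potential) produced both energies and geometries.

B: How does C7 reach the metal, and when does the hydrogen change hands?

A: Rh5-C7 passes from 2.69 Å through 2.24 Å at the top to 2.03 Å. C7-H7 is 1.08 Å at the outset and 1.29 Å at the top. H7-O1 runs from 1.35 Å at the top to 0.98 Å at the finish.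

B: What is the arrangement around the moving hydrogen?

A: At the top the angle C7-H7-O1 comes to 167°. At the top the angle O8-Rh5-C7 comes to 99°. The angle N6-Rh5-C7 is 78° at the top and 80° at the finish.

B: Does O8 stay on Rh5?

A: At the top Rh5-O8 is 2.07 Å; it is 2.03 Å at the outset and 2.13 Å at the finish.

B: H3 sits on the other ring nitrogen, and O4 belongs to the propoxy group on the benzene ring. How far apart are they?

A: At the top H3···O4 reads 2.0 Å; it is 3.3 Å at the outset and 1.9 Å at the finish.

B: And the energies, at what level do they stand?

A: OrbMol v2 imitates ωB97M-V/def2-TZVPD; a small network trained at this level on similar steps corrected its electronic energies.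

B: Where is the zero?

A: The scale is gas-phase electronic energy, from the first minimum. The step costs a 5.2 kcal/mol barrier. One starting conformer lies behind the barrier. The end lies 18.2 kcal/mol below the start.

B: What exactly is that start, and what is the system?

A: The start is the form with one arm of the carboxylate free, and the cost of reaching it from the chelate is left out. The whole carries one positive charge, and the counterion was left out.

B: What else stays outside these numbers?

A: Zero-point energy is not part of the electronic energies, while a hydrogen moves in this step. The other steps of the cycle were not calculated.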